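Notes to self on the cycloaddition of the diene `[CH2:7]=[CH:1][C:9](=[CH2:3])C` with the alkene `CC(=O)/[CH:6]=[CH:4]/Cl`. Start with what sits where. In the diene, C9 carries a methyl group, and C3 and C7 are the two methylene ends. In the alkene, C6 bears the acetyl group and C4 bears the chlorine, and the two are trans across the double bond. The new bonds are C7-C6 and C3-C4, so a cyclohexene closes, `CC(=O)[C@@H:6]1[CH2:7][CH:1]=[C:9](C)[CH2:3][C@H:4]1Cl`. In the drawn structures C7-C1, C9-C3 and C6-C4 each drop to a single bond, and C1-C9 rises to a double bond. The saddle point is the exo one, with the acetyl carbonyl group s-cis to the C6-C4 double bond and the reacting atoms in a ring of six.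

The forecaster reasoned that the methyl group on C9 makes C3 the nucleophilic end of the diene. It reasoned that the acetyl group makes C4 the electrophilic end of the alkene, so that the drawn pairing should be the electronically good one. With the acetyl group exo, the forecaster expected the barrier to lie somewhat above that of a plain ketone alkene with butadiene. For the reaction energy the forecaster argued that trading two pi bonds for two sigma bonds should release a lot of energy, and that the substituents would take a bit of that back.

Convention before any energy: energies are given in electronic energy at ωB97M-V/def2-TZVP//B3LYP-D3(BJ)/def2-SVP in the gas phase, unless something else is named, and a barrier is counted from the separated molecules. For this saddle point the calculation gives a barrier of 17.8 kcal/mol in electronic energy above the separated molecules at ωB97M-V/def2-TZVP//B3LYP-D3(BJ)/def2-SVP in the gas phase. On the height, the blind forecast of 20.0 kcal/mol for the barrier in electronic energy above the separated molecules at ωB97M-V/def2-TZVP//B3LYP-D3(BJ)/def2-SVP in the gas phase was 2.2 kcal/mol too high. The product side comes out as a reaction energy of -48.9 kcal/mol in electronic energy between the separate, relaxed molecules of the two sides at ωB97M-V/def2-TZVP//B3LYP-D3(BJ)/def2-SVP in the gas phase. The blind forecast of -37.0 kcal/mol for the reaction energy in electronic energy between the separate, relaxed molecules of the two sides at ωB97M-V/def2-TZVP//B3LYP-D3(BJ)/def2-SVP in the gas phase was 11.9 kcal/mol too high.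

Now the zero of the count. The two partners also form a complex, and from there the same saddle point has a barrier of 20.0 kcal/mol in electronic energy above the complex of the two partners at ωB97M-V/def2-TZVP//B3LYP-D3(BJ)/def2-SVP in the gas phase. At the level of the geometry, counted from the complex of the two partners the barrier in electronic energy at B3LYP-D3(BJ)/def2-SVP in the gas phase is 4.1 kcal/mol higher than counted from the separated molecules. Keep basis-set superposition in mind: with a double-zeta basis, partners that sit close use each other's basis functions, so the complex and the saddle point both come out a few kcal/mol too low relative to the separated molecules.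

Next, the level. Side by side, on the geometries optimised at B3LYP-D3(BJ)/def2-SVP, the saddle point's and those of the minima on both sides, the barrier in electronic energy above the separated molecules in the gas phase comes to 10.6 kcal/mol at B3LYP-D3(BJ)/def2-SVP, 14.5 kcal/mol at M06-2X/6-311+G(d,p), 16.8 kcal/mol at ωB97X-D/6-311+G(d,p) and 17.8 kcal/mol at ωB97M-V/def2-TZVP. As shifts: going from B3LYP-D3(BJ)/def2-SVP to M06-2X/6-311+G(d,p)//B3LYP-D3(BJ)/def2-SVP, in electronic energy in the gas phase, raises the barrier, counted from the separated molecules, by 4.0 kcal/mol. Likewise, going from B3LYP-D3(BJ)/def2-SVP to ωB97X-D/6-311+G(d,p)//B3LYP-D3(BJ)/def2-SVP, in electronic energy in the gas phase, raises the barrier, counted from the separated molecules, by 6.2 kcal/mol.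

Solvent models come at the end. For toluene, going from the gas phase to a conductor-like polarizable continuum model of toluene at B3LYP-D3(BJ)/def2-SVP, in electronic energy, moves the barrier, counted from the separated molecules, by 0.3 kcal/mol, which counts as about the same, and going from the gas phase to the SMD (solvation model based on density) continuum model of toluene at B3LYP-D3(BJ)/def2-SVP, in electronic energy, moves the barrier, counted from the separated molecules, by 0.5 kcal/mol, which counts as about the same. For acetonitrile, going from the gas phase to a conductor-like polarizable continuum model of acetonitrile at B3LYP-D3(BJ)/def2-SVP, in electronic energy, moves the barrier, counted from the separated molecules, by 0.6 kcal/mol, which counts as about the same, and going from the gas phase to the SMD (solvation model based on density) continuum model of acetonitrile at B3LYP-D3(BJ)/def2-SVP, in electronic energy, moves the barrier, counted from the separated molecules, by 0.4 kcal/mol, which counts as about the same.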